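Which way round do these two molecules join, and what does the calculation say about it?

Begin with the ring of atoms in which the bonds change. The two molecules that supply it are `C=C[C:3](C(=O)OC)=[N+:8]=[N-:5]` and `c1cc([C:4]#[CH:1])co1`. The diazo compound brings the chain C3, N8, N5, and the alkyne brings C4 and C1, the two carbons of its triple bond. C4 carries the furan ring and C1 carries a hydrogen. Whichever way the two molecules meet, the reacting atoms form a ring of five atoms, and in both transition states the carbonyl group on C3 is s-trans.

The fork lies in which end of the chain meets which carbon. C3 and N5 are the two ends, and each takes one carbon of the triple bond. One way is drawn as `C=C[C:3](C(=O)OC)=[N+:8]=[N-:5].c1cc([C:4]#[CH:1])co1>>C=C[C@:3]1(C(=O)OC)[N:8]=[N:5][C:4](c2ccoc2)=[CH:1]1`. Here C3-C1 and N5-C4 form, the furan-bearing carbon ends up bonded to N5, and the product is `C=C[C@@]1(C(=O)OC)C=C(c2ccoc2)N=N1`. This is the substituted carbon at nitrogen path. The other way is drawn as `C=C[C:3](C(=O)OC)=[N+:8]=[N-:5].c1cc([C:4]#[CH:1])co1>>C=C[C@@:3]1(C(=O)OC)[N:8]=[N:5][CH:1]=[C:4]1c1ccoc1`. Here C3-C4 and N5-C1 form, the furan-bearing carbon ends up bonded to C3, and the product is `C=C[C@@:3]1(C(=O)OC)[N:8]=[N:5][CH:1]=[C:4]1c1ccoc1`. This is the substituted carbon at carbon path. On both paths C3-N8 drops to a single bond and C1-C4 drops from a triple to a double bond.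

Three things stand open. How far have the new bonds come at each transition state? How high is each barrier? And where do the two transition states differ?

To follow the bonds we need a measure: bond orders are Wiberg bond orders in the IAO basis, at B3LYP-D3(BJ)/def2-SVP. Take the substituted carbon at nitrogen path. C3-C1 has made 31% of its change in bond order at the transition state of the substituted carbon at nitrogen path, and N5-C4 has made 28% of its change in bond order. Now turn to the substituted carbon at carbon path, with its own pair of bonds: C3-C4 has made 24% of its change in bond order at the transition state of the substituted carbon at carbon path, and N5-C1 has made 36% of its change in bond order.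

Next comes the height of each barrier. Here the level is ωB97M-V/def2-TZVP//B3LYP-D3(BJ)/def2-SVP in the gas phase, energies are told in electronic energy and a barrier is measured from the separated molecules, save where something else is named. Going from the substituted carbon at carbon path to the substituted carbon at nitrogen path lowers the barrier in electronic energy above the separated molecules at ωB97M-V/def2-TZVP//B3LYP-D3(BJ)/def2-SVP in the gas phase by 1.4 kcal/mol, from 21.4 kcal/mol to 20.0 kcal/mol. At ωB97M-V/def2-TZVP, the substituted carbon at nitrogen path is favoured over the substituted carbon at carbon path, of the paths computed. The levels tried divide on this verdict: a part of them names the other path.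

Now the transition states themselves, one question at a time. Where do they stand along their paths? The transition state is early in both paths. How much of the bond change has been made on average? The mean share of their change in bond order that the two forming bonds have made at the transition state of the substituted carbon at carbon path, 30%, and that at the transition state of the substituted carbon at nitrogen path, 29%, are about the same. How evenly do the two new bonds share that change? The synchronicity at the transition state of the substituted carbon at nitrogen path, 0.95, is larger than that at the transition state of the substituted carbon at carbon path, 0.79. And what about the two products? The reaction energy in electronic energy between the separate, relaxed molecules of the two sides at ωB97M-V/def2-TZVP//B3LYP-D3(BJ)/def2-SVP in the gas phase on the substituted carbon at nitrogen path, -44.0 kcal/mol, is higher than that on the substituted carbon at carbon path, -45.3 kcal/mol. Finally, turn to the level that produced the geometries, where the barrier in electronic energy above the separated molecules at B3LYP-D3(BJ)/def2-SVP in the gas phase on the substituted carbon at carbon path, 15.5 kcal/mol, and that on the substituted carbon at nitrogen path, 16.1 kcal/mol, are about the same.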